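`C[N+:1]([B-:9](F)(F)[CH2:2][CH:3]=[CH2:4])=[CH2:8]`

How does the group on N1 alter the barrier and the transition state of the rearrangement that joins C4 to C8 and parts C2 from B9?

The single change lies on N1, which carries a methyl group in one member and an isopropyl group in the other; everything else in the two structures is identical. The methyl member reacts as `C[N+:1]([B-:9](F)(F)[CH2:2][CH:3]=[CH2:4])=[CH2:8]>>C[N:1]([B:9](F)F)[CH2:8][CH2:4][CH:3]=[CH2:2]`, and the isopropyl member starts from `[CH2:4]=[CH:3][CH2:2][B-:9](F)(F)[N+:1](=[CH2:8])C(C)C` and gives `[CH2:2]=[CH:3][CH2:4][CH2:8][N:1]([B:9](F)F)C(C)C`. In each reactant N1 bears a formal positive charge and a double bond to C8, while B9 bears a formal negative charge, two fluorines and the three-carbon chain through C2. Reading the drawing across the arrow, C4-C8 forms and C2-B9 breaks, C3-C4 drops to a single bond, C2-C3 rises to a double bond, and N1-C8 drops to a single bond. Both formal charges are gone in the product. The varied group sits on N1, and N1 is bonded to C8 and to B9, the atoms where the new bond forms and the old one breaks.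

How high is the barrier in each member? How does C4-C8 compare at the saddle point, and C2-B9? Where does each step end?

Energies come next: energies are given in electronic energy at ωB97M-V/def2-TZVP//B3LYP-D3(BJ)/def2-SVP in the gas phase and a barrier is counted from the reactant at its lowest located minimum, unless something else is named. For this change of group, going from the isopropyl member to the methyl member lowers the barrier in electronic energy above the reactant at its lowest located minimum at ωB97M-V/def2-TZVP//B3LYP-D3(BJ)/def2-SVP in the gas phase by 1.7 kcal/mol, from 10.4 kcal/mol to 8.7 kcal/mol.

Now the saddle points, where the forming and the breaking bond can be read. By bond order is meant the Wiberg bond order in the IAO basis, at B3LYP-D3(BJ)/def2-SVP. As for the position on the path, the transition state is early in both members. C8 receives the new bond, and C8 is bonded to N1. The next thing to ask is how long C4-C8 is in each saddle point. The optimised structures have lengths of 2.07 Å for C4-C8 and 1.83 Å for C2-B9 at the transition state of the isopropyl member, beside lengths of 2.11 Å for C4-C8 and 1.80 Å for C2-B9 at the transition state of the methyl member. Side by side, C4-C8 at the transition state of the isopropyl member, 2.07 Å, is shorter than that bond at the transition state of the methyl member, 2.11 Å.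

B9 is the other neighbour of N1, and it gives up C2. How does C2-B9 compare, and how evenly do the two bonds change? The two members are about the same in the C2-B9 distance, the mean share of their change in bond order that the two forming and breaking bonds have made and the synchronicity, all at the transition state.

Where does the step end? The reaction energy in electronic energy between the reactant and the product, each at its lowest located minimum at ωB97M-V/def2-TZVP//B3LYP-D3(BJ)/def2-SVP in the gas phase for the methyl member, -24.6 kcal/mol, is lower than that for the isopropyl member, -23.1 kcal/mol.

Back at the barrier, the barrier in electronic energy above the reactant at its lowest located minimum at B3LYP-D3(BJ)/def2-SVP in the gas phase for the methyl member, 5.5 kcal/mol, is lower than that for the isopropyl member, 7.1 kcal/mol.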